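`[CH:9]#[CH:8].C[B:1](Cl)[Cl:7]`

What is on the page? B1 carries a methyl group and two chlorines. One of those chlorines is Cl7. C9 and C8 are the two carbons of the triple bond, and each carries one hydrogen. Nothing else sits on them. The reaction as drawn is `[CH:9]#[CH:8].C[B:1](Cl)[Cl:7]>>C[B:1](Cl)/[CH:9]=[CH:8]\[Cl:7]`. The step drawn here, read from left to right, is a haloboration of an alkyne, boron and the halogen adding to one side over four centres.

I count the bonds. Two bonds form and one breaks. C9-B1 forms. C8-Cl7 forms. B1-Cl7 breaks. Boron ends up on C9, and Cl7 ends up on C8. That much I can read off the drawing.

Before any number, I take the forecaster's reasoning. The forecaster reasoned that the empty p orbital on boron would drive the step. Boron should reach toward the triple bond as the electrophile. Density flowing into boron should weaken B1-Cl7. Cl7 would then pass over to C8. The forecaster expected B1-Cl7 to change before C8-Cl7. It reasoned that this lag would split the path into two stages. The opening stage should bring boron onto C9 and loosen Cl7. A second stage should swing Cl7 over to C8. The forecaster expected a transition state lying midway, central on the path. The forecaster guessed a value for the barrier from the reorganisation that a four-centre addition should demand.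

Now I walk the path myself. I need two conventions for that. By bond order is meant the Wiberg bond order in the IAO basis. Unless something else is named, an energy here is an electronic energy at B3LYP-D3(BJ)/def2-SVP in the gas phase, and a barrier is counted from the complex of the two partners.

I look at C9-B1 and C8-Cl7 on the way up, with B1-Cl7 beside them. At 25% of the stretch of the path in which the bonds change the electronic energy at B3LYP-D3(BJ)/def2-SVP in the gas phase is 19.6 kcal/mol above the complex of the two partners, with C9-B1 at 1.82 Å (bond order 0.49), C8-Cl7 at 2.54 Å (0.11), B1-Cl7 at 1.91 Å (0.86).

I keep walking. Where does the transition state lie? The transition state comes at 31% of the stretch of the path in which the bonds change. The blind forecast that the transition state would be central does not hold: the three forming and breaking bonds have made 39% of their change in bond order at the transition state, on average: by that measure (under 40% early, over 60% late) it is early; where it lies on the way, in per cent of the stretch, is another measure.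

I stay at this point and take its height. How high is the barrier? The calculation gives a barrier of 22.9 kcal/mol in electronic energy above the complex of the two partners at ωB97M-V/def2-TZVP//B3LYP-D3(BJ)/def2-SVP in the gas phase. Next to it stands a barrier of 20.7 kcal/mol in electronic energy above the complex of the two partners at B3LYP-D3(BJ)/def2-SVP in the gas phase. The blind forecast of 18.0 kcal/mol for the barrier in electronic energy above the complex of the two partners at B3LYP-D3(BJ)/def2-SVP in the gas phase came out 2.7 kcal/mol too low.

Now the two bonds to Cl7. Do they change together or one after the other? The blind forecast that B1-Cl7 would change before C8-Cl7 along the path does not hold: along the path C8-Cl7 and B1-Cl7 change together. C8-Cl7 is half changed at 41% of the stretch of the path in which the bonds change, and B1-Cl7 is half changed at 42% of that stretch.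

That leaves C9-B1. How does it stand at the transition state? At the transition state, C9-B1 is further along than C8-Cl7, and C9-B1 is further along than B1-Cl7 at the transition state.

Turning to the shape of the whole path, the blind forecast that the path would run in two stages does not hold: the path runs in one stage.

I go on along the path and read C8-Cl7 and B1-Cl7 once more. At 74% of the stretch of the path in which the bonds change the electronic energy at B3LYP-D3(BJ)/def2-SVP in the gas phase is 8.7 kcal/mol below the complex of the two partners, with C9-B1 at 1.57 Å (bond order 0.96), C8-Cl7 at 1.77 Å (1.00), B1-Cl7 at 2.61 Å (0.13). At 74% of that stretch the path is not yet at its end: the energy there lies 9.3 kcal/mol above the minimum at the product end of the path. The step as a whole has a -18.0 kcal/mol reaction energy in electronic energy between the minima at the two ends of the path at B3LYP-D3(BJ)/def2-SVP in the gas phase.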